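Only the structures of this step, the bonds that change, the level, the medium and the question put were open to a forecaster; every number of the calculation stayed hidden. The step is drawn as `C(C)(C)(C)O[C@@:5]([NH2+:3][C@H](C(SC(c1ccccc1)(c1ccccc1)c1ccccc1)(C)C)C(=O)O)(Oc1ccccc1)[O-:8].c1c[nH:7][c:9](cc1)=[O:4]>>C([C@H](C(=O)O)[NH:3][C@@:5](Oc1ccccc1)(OC(C)(C)C)[OH:8])(C)(SC(c1ccccc1)(c1ccccc1)c1ccccc1)C.[OH:4][c:9]1cccc[n:7]1`. In the substrate, C5 carries a tert-butoxy group, a phenoxy group, O8 and N3. O8 bears a formal negative charge and N3 a formal positive one, and H3 is one of the two hydrogens on N3. In the pyridone, N7 bears H7, and O4 is the carbonyl oxygen on C9. As drawn, O8-H7 and H3-O4 form, while N3-H3 and N7-H7 break. In the products O8 carries the former H7, O4 carries the former H3, and neither O8 nor N3 bears a formal charge. What happens here is a proton relay through 2-pyridone that turns a zwitterionic tetrahedral adduct into the neutral form.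

The forecaster pictured the pyridone as a shuttle handling both protons in one act. The forecaster expected the two partners to be joined by two short contacts, one from the pyridone to O8 and one from the ammonium group to O4. The forecaster reasoned that this ring of contacts should be preformed. Heavy atoms would then need little reorganisation, and the protons would only have to slide along contacts that exist. The forecaster judged that the barrier should mainly reflect the cost of compressing the two contacts and of shifting the bonds of the pyridone ring.

For the shape of the transition state, the forecaster reasoned that O8 should be the most basic site and that the N7-H7 bond should be fairly acidic. The forecaster inferred that H7 should move first. The forecaster expected N7-H7 to be considerably stretched at the saddle point. The forecaster also expected a short O8-H7 distance, as for a shared proton tilted toward the stronger base.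

Those are the points to set beside the computed structures and energies. Behind the geometries and energies stands the neural network potential OrbMol v2. For all that comes below, gas-phase electronic energy is meant, measured from the reactant-side minimum; at the reactant end the molecules lie together as a single complex. The calculation returns a barrier that comes to 5.1 kcal/mol. The blind forecast of 3.0 kcal/mol for the barrier came out 2.1 kcal/mol too low. For the energy of the whole step, the computed value is a -3.9 kcal/mol reaction energy from one end of the path to the other, where the products lie together as one complex. The barrier counts from one arrangement and conformer of the partners, and a lower one may exist.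

The structures come next, beginning with the proton H3. On its nitrogen side the optimised structures have an N3-H3 separation of 1.05 Å at the reactant end and N3-H3 at 1.30 Å in the transition structure. On its oxygen side they have an H3-O4 separation of 1.21 Å in the transition structure and H3-O4 at 0.99 Å in the path's last minimum. The bond orders are Wiberg's, from GFN2-xTB. The two bonds to H3 carry a bond order of 0.43 for N3-H3 in the transition structure and a bond order of 0.43 for H3-O4. Two bonds between heavy atoms belong in the same picture, and C5-O8 and O4-C9 come in with a bond order of 1.25 for C5-O8 and a bond order of 1.34 for O4-C9.

Then the proton H7. Its bond to N7 shows N7-H7 of length 1.04 Å at the start of the path and N7-H7 at 1.09 Å in the transition state. The guess of 1.30 Å for N7-H7 was 0.21 Å too long. The same bond carries a bond order of 0.71 for N7-H7. Between the two bonds to nitrogen, N7-H7 at the saddle point, 1.09 Å, is shorter than N3-H3, 1.30 Å. On the other side of this proton, the bond to O8 carries a bond order of 0.18 for O8-H7 in the transition structure. The computed distances there are O8-H7 at 1.00 Å in the path's last minimum and O8-H7 at 1.49 Å in the transition state. The guess of 1.18 Å for O8-H7 turned out 0.31 Å too short. The guess that H7 would move first did not hold, as H3 is further along at the saddle point. The potential imitates ωB97M-V with def2-TZVPD. The energy of the saddle point was lowered by three tenths of a kcal/mol, a correction fitted to DFT on like steps. The electronic energies hold no zero-point energy, and a hydrogen moves in this step.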